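The substrate `O(c1ccc(N(C)c2c3c(cccc3)n[c:9](n2)[Cl:6])cn1)C` carries Cl6 on C9, a ring carbon with a ring nitrogen on either side. One of these nitrogens is bonded to a ring carbon that bears an amino nitrogen, and that amino nitrogen carries a methyl group and a methoxypyridine ring. A benzene ring is fused to the far side of the diazine ring. The 4-fluorophenoxide `Fc1cc[c:8]([O-:2])cc1` has its formally negative oxygen, O2, on C8, with the fluorine para to C8. The products are drawn as `COc1ccc(N(C)c2n[c:9]([O:2][c:8]3ccc(F)cc3)nc3c2cccc3)cn1` and `[Cl-:6]`. Between the two sides, C9-O2 forms and C9-Cl6 breaks. As drawn, the step is an attack by an anion at an aromatic carbon that carries a halogen.

From the structures one would expect C9 to be strongly activated. The forecaster reasoned that both flanking nitrogens could carry the negative charge that builds up during attack, and that chlorine would add inductive withdrawal. It reasoned that the amino group would donate electron density into the ring, and it expected the aryl substituent to weaken this donation. The forecaster judged the phenoxide to be a moderately strong but delocalised nucleophile. The forecaster pictured the oxygen fairly close to C9 at the transition state, and it expected the bond to chlorine to be only moderately stretched. The forecaster argued that the barrier would have to pay for disrupting the aromatic ring and for losing the delocalisation of the phenoxide. It expected the ring nitrogens to offset part of that cost, and it expected the amino group to push the barrier up slightly.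

How long are the two bonds at the saddle point? The calculation has lengths of 1.81 Å for C9-O2 and 1.78 Å for C9-Cl6 in the transition structure. The structures on either side show C9-Cl6 at 1.75 Å in the path's first minimum and C9-O2 at 1.36 Å at the path's product end. On the carbon-oxygen distance, the blind guess of 1.90 Å for C9-O2 in the transition state is 0.09 Å longer than the calculated value. The guess of 2.02 Å for C9-Cl6 is 0.24 Å longer than the calculated value.

GFN2-xTB gave charges and Wiberg bond orders. The transition state has a bond order of 0.47 for C9-O2 in the transition structure and a bond order of 0.90 for C9-Cl6. The bond from O2 to its own ring shows a bond order of 1.20 for C8-O2. Which partner supplies the electrons? The 4-fluorophenoxide has given up charge at the transition state, and the substrate has taken up charge at the transition state.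

How high is the step? The neural network potential OrbMol v2 yielded both geometries and energies. The measure is gas-phase electronic energy, from the complex of both partners, where nothing else is named. The climb to the saddle point appears in the calculation as a barrier that comes to 10.3 kcal/mol. The blind forecast of 11.0 kcal/mol for the barrier lies 0.7 kcal/mol over the calculated value. For the step as a whole, the computed structures give a -26.3 kcal/mol reaction energy between the path's two minima, with the products together as one complex. The barrier comes from a single initial conformer. The potential aims to copy ωB97M-V/def2-TZVPD. To match DFT on steps of this kind, the energy of the saddle point was lowered by three tenths of a kcal/mol.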